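`C#C[C:5](O)([OH:2])[O:3]C.[CH:7]#[CH:6]`

Notes to self on the methoxy transfer to acetylene. The ring in which everything happens has six atoms: C5, O2, H2, C7, C6, O3. In `C#C[C:5](O)([OH:2])[O:3]C` the carbon C5 carries the hydroxyl oxygen O2 with its hydrogen H2, and also the methoxy oxygen O3. The other molecule, `[CH:7]#[CH:6]`, supplies C6 and C7. Written out whole, the step is `C#C[C:5](O)([OH:2])[O:3]C.[CH:7]#[CH:6]>>C#C[C:5](O)=[O:2].C[O:3][CH:6]=[CH2:7]`.

Reading the bonds off the drawings. C7-H2 forms and C6-O3 forms, and this puts the hydrogen and the methoxy group on the two carbons of the alkyne. H2-O2 breaks and O3-C5 breaks. C5-O2 rises to a double bond, giving the acid `C#CC(=O)O`. C6-C7 drops to a double bond, giving the vinyl ether `C=COC`.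

Questions to carry along the path. Where on the path does the transition state lie? How high is it? Do the two new bonds to the alkyne change together or one after the other? And what does the ring look like on the product side of the top?

Conventions, so I do not mix things up later: the bond orders are of Wiberg's kind, in the IAO basis. For energies, the level is B3LYP-D3(BJ)/def2-SVP in the gas phase and the energies are given in electronic energy, unless something else is named; a barrier is counted from the complex of the two partners.

On the reactant side of the path, the things to look at are the two contacts from the alkyne carbons to H2 and O3, and the two old bonds at O2 and C5. 26% into the stretch of the path in which the bonds change, the electronic energy at B3LYP-D3(BJ)/def2-SVP in the gas phase stands at 30.9 kcal/mol above the complex of the two partners; C7-H2 is 1.73 Å long (bond order 0.15), C6-O3 is 1.96 Å long (0.25), H2-O2 is 1.00 Å long (0.69), O3-C5 is 1.48 Å long (0.81).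

Next question is where the top is. In the calculation the transition state lies at 42% of the stretch of the path in which the bonds change. The height of that top comes out as a 35.3 kcal/mol barrier in electronic energy above the complex of the two partners at B3LYP-D3(BJ)/def2-SVP in the gas phase. A single point on the same geometries gives a 40.7 kcal/mol barrier in electronic energy above the complex of the two partners at ωB97M-V/def2-TZVP//B3LYP-D3(BJ)/def2-SVP in the gas phase. As for its character, judged by how far the bond changes have come, the transition state is early.

Now the sequence question for the alkyne end. Along the path C6-O3 and C7-H2 change together. For the hydrogen between its two neighbours, H2-O2 and C7-H2 are about equally far along at the transition state. The shape of the profile is also worth noting: the path has a single stage.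

That leaves the product side. Look again at the same four distances, with an eye on what remains between O3 and C5 and between H2 and O2. 75% into the stretch of the path in which the bonds change, the electronic energy at B3LYP-D3(BJ)/def2-SVP in the gas phase stands at 3.4 kcal/mol below the complex of the two partners; C7-H2 is 1.09 Å long (bond order 0.88), C6-O3 is 1.51 Å long (0.90), H2-O2 is 1.76 Å long (0.05), O3-C5 is 1.83 Å long (0.29).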